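`CC/[CH:5]=[N+:9](/C)[CH2-:2].OC[C:7]#[CH:4]`

Let us look at the ring of five atoms in which the bonds change: C5, N9, C2, C4 and C7. We write the step on the board as drawn, with labels on those atoms: `CC/[CH:5]=[N+:9](/C)[CH2-:2].OC[C:7]#[CH:4]>>CC[C@H:5]1[N:9](C)[CH2:2][CH:4]=[C:7]1CO`. As drawn, from left to right, this step is a 1,3-dipolar cycloaddition of an azomethine ylide to an alkyne.

Take the partner on the left. N9 carries a methyl group and the formal positive charge, and it is double-bonded to C5 and single-bonded to C2. C5 holds an ethyl group and one hydrogen. C2 is a methylene end with the formal negative charge. The three atoms C5, N9 and C2 form a chain, with C5 and C2 at its two ends. Now the partner on the right. C7 and C4 are joined by a triple bond; C4 holds one hydrogen, and C7 holds a hydroxymethyl group.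

We read across the arrow, and two bonds form: C5-C7 and C2-C4. C5-N9 drops to a single bond. C7-C4 stands as a double bond in the drawn product, with the hydroxymethyl group on C7. N9 and C2 show no formal charge there, and C5 is a stereocentre.

Those are the two drawn ends of the step. The path between them is what we want to follow, from the reactant end onward, and we fix our terms for that. Unless something else is named, barriers are counted from the complex of the two partners and given in electronic energy, in the gas phase, at B3LYP-D3(BJ)/def2-SVP. By bond order is meant the Wiberg bond order in the IAO basis.

Where on the path does the transition state lie? 22% of the stretch of the path in which the bonds change lies before the transition state. Judged by how far the bond changes have come at the transition state, 16% on average (under 40% early, over 60% late), the transition state is early; the per cent of the stretch says where it lies on the way, which is another measure.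

We put our eye on the pairs C5, C7 and C2, C4, and at 22% of the stretch of the path in which the bonds change, the electronic energy at B3LYP-D3(BJ)/def2-SVP in the gas phase is 2.4 kcal/mol above the complex of the two partners, with C5-C7 at 2.54 Å (bond order 0.18), C2-C4 at 2.52 Å (0.21).

How high is the climb? The calculation gives a barrier that comes to 2.4 kcal/mol above the complex of the two partners, in electronic energy at B3LYP-D3(BJ)/def2-SVP in the gas phase. Next to it stands a barrier that comes to 3.5 kcal/mol above the complex of the two partners, in electronic energy at ωB97M-V/def2-TZVP//B3LYP-D3(BJ)/def2-SVP in the gas phase.

The path runs in one stage.

How long are C5-C7 and C2-C4 on the far side of the transition state? At 77% of the stretch of the path in which the bonds change, the electronic energy at B3LYP-D3(BJ)/def2-SVP in the gas phase is 38.5 kcal/mol below the complex of the two partners, with C5-C7 at 1.90 Å (bond order 0.79), C2-C4 at 1.78 Å (0.88).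

The point at 77% of that stretch is not the path's end: its energy stands 41.7 kcal/mol above the minimum at the product end of the path. The calculation puts the whole step at a reaction energy of -80.2 kcal/mol between the minima at the two ends of the path, in electronic energy at B3LYP-D3(BJ)/def2-SVP in the gas phase.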